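`COC[C:1]1=[CH:4][C@@H:7]([Si:3](C)(C)C)[CH:5]=[CH:2]1`

Start with what the drawings show. Each member is built on a five-membered carbon ring. A trimethylsilyl group sits on the saturated carbon C7, and in the product the silicon atom Si3 sits on C5, the ring carbon next to C7. Si3-C7 breaks and Si3-C5 forms. Around the ring, C7-C4 rises to a double bond, C2-C1 rises to a double bond, C5-C2 drops to a single bond and C1-C4 drops to a single bond.

The one change stands on C1. The methoxymethyl reactant is `COC[C:1]1=[CH:4][C@@H:7]([Si:3](C)(C)C)[CH:5]=[CH:2]1` and the ethoxy reactant is `CCO[C:1]1=[CH:4][C@@H:7]([Si:3](C)(C)C)[CH:5]=[CH:2]1`. In the ethoxy member an oxygen sits directly on C1, while in the methoxymethyl member a methylene carbon stands between C1 and the oxygen. C1 makes and breaks no bond to silicon. Its neighbours are C4 and C2, and each of C7 and C5 lies two bonds from it.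

What should a group in that spot do to the shift? The forecaster reasoned that the ring would carry extra electron density at the transition state, with a share of it on the carbon bearing the group. It argued that the oxygen lone pair of the ethoxy group would work against that density. The forecaster thought that the same lone pair would also stabilise the ethoxy reactant. It expected the weak inductive pull of the methoxymethyl group to help the ring hold the density. The forecaster concluded that the methoxymethyl member would have the lower barrier. It reasoned that the remote position of the group would limit the difference between the members.

Barriers are counted from the reactant at its lowest located minimum; unless something else is named they are given in electronic energy, in the gas phase, at ωB97M-V/def2-TZVP//B3LYP-D3(BJ)/def2-SVP. The blind forecast that the methoxymethyl member would have the lower barrier holds: the barrier in electronic energy above the reactant at its lowest located minimum at ωB97M-V/def2-TZVP//B3LYP-D3(BJ)/def2-SVP in the gas phase for the ethoxy member, 17.1 kcal/mol, is higher than that for the methoxymethyl member, 13.6 kcal/mol. On the size of the difference, the blind forecast of 1.3 kcal/mol for the gap by which the methoxymethyl member would lie below the other, both barriers taken in electronic energy above the reactant at its lowest located minimum at ωB97M-V/def2-TZVP//B3LYP-D3(BJ)/def2-SVP in the gas phase, came out 2.2 kcal/mol too small. For the pair as a whole, the barrier in electronic energy above the reactant at its lowest located minimum at ωB97M-V/def2-TZVP//B3LYP-D3(BJ)/def2-SVP in the gas phase of the ethoxy member lies 3.5 kcal/mol above that of the methoxymethyl member.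

Now the transition states, and the silicon in each. The two bonds to check are Si3-C7 and Si3-C5. In the optimised structures, Si3-C5 at the transition state of the methoxymethyl member, 2.20 Å, and Si3-C7, 2.20 Å, are about the same, and Si3-C5 at the transition state of the ethoxy member, 2.20 Å, and Si3-C7, 2.21 Å, are about the same.

How far has each bond come? By bond order is meant the Wiberg bond order in the IAO basis, at B3LYP-D3(BJ)/def2-SVP. In the methoxymethyl case, Si3-C7 and Si3-C5 are about equally far along at the transition state of the methoxymethyl member. For the ethoxy case, Si3-C7 and Si3-C5 are about equally far along at the transition state of the ethoxy member. Along the path, the transition state is central in both members. Setting the two structures side by side, the two members are about the same in the Si3-C5 distance, the Si3-C7 distance, the share of its change in bond order that Si3-C5 has made and the share of its change in bond order that Si3-C7 has made, all at the transition state.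

And where does the step end? Once the silicon has arrived on C5, the reaction energy in electronic energy between the separate, relaxed molecules of the two sides at ωB97M-V/def2-TZVP//B3LYP-D3(BJ)/def2-SVP in the gas phase for the methoxymethyl member, -0.8 kcal/mol, and that for the ethoxy member, 0.0 kcal/mol, are about the same.

Finally, the barrier in electronic energy above the reactant at its lowest located minimum at B3LYP-D3(BJ)/def2-SVP in the gas phase for the methoxymethyl member, 15.0 kcal/mol, is lower than that for the ethoxy member, 17.8 kcal/mol.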